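`CC(C)C[C:9]1([N+:2](=[O:6])[O-:3])CC[CH2:7]1`

A: A nitro group and an isobutyl group both sit on C9, and C7 next to it is a ring methylene that carries H7. The ring of the reactant holds four carbon atoms. The step as drawn is `CC(C)C[C:9]1([N+:2](=[O:6])[O-:3])CC[CH2:7]1>>CC(C)C[C:9]1=[CH:7]CC1.[N:2](=[O:6])[OH:3]`.

B: What does it ask of those atoms?

A: As drawn, from left to right, this step is a five-centre loss of nitrous acid from a nitroalkane.

B: Which bonds are involved?

A: H7-C7 breaks, H7-O3 forms and C9-N2 breaks. C7-C9 rises to a double bond in the ring, and the products are `CC(C)CC1=CCC1` and `O=NO`.

B: Then how high is the saddle point, and what does "the barrier" mean for it? Which kind of energy is quoted, and where does the count begin?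

A: What follows is electronic energy at ωB97M-V/def2-TZVP on geometries from B3LYP-D3(BJ)/def2-SVP in the gas phase, with each barrier counted from the reactant at its lowest located minimum, wherever nothing else is named. The step carries a 49.7 kcal/mol barrier above the reactant at its lowest located minimum, in electronic energy at ωB97M-V/def2-TZVP//B3LYP-D3(BJ)/def2-SVP in the gas phase.

B: What happens once the vibrations enter, with zero-point energy to begin with?

A: With zero-point energy the calculation arrives at a 44.2 kcal/mol barrier above the reactant at its lowest located minimum, in electronic energy with zero-point energy at ωB97M-V/def2-TZVP//B3LYP-D3(BJ)/def2-SVP in the gas phase.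

B: And enthalpy?

A: Enthalpy brings a 44.6 kcal/mol barrier above the reactant at its lowest located minimum, in enthalpy at ωB97M-V/def2-TZVP//B3LYP-D3(BJ)/def2-SVP in the gas phase.

B: Free energy next?

A: The harmonic treatment gives a 43.3 kcal/mol barrier above the reactant at its lowest located minimum, in free energy (harmonic, 1 atm) at ωB97M-V/def2-TZVP//B3LYP-D3(BJ)/def2-SVP in the gas phase.

B: What does the treatment of low modes after Grimme do with the vibrations?

A: It places each vibration's entropy between that of a harmonic oscillator and that of a free rotor, the softer the vibration the closer to the rotor, while zero-point energy and enthalpy stay harmonic. Applied to this step, it gives a 43.6 kcal/mol barrier above the reactant at its lowest located minimum, in free energy (low modes after Grimme, 1 atm) at ωB97M-V/def2-TZVP//B3LYP-D3(BJ)/def2-SVP in the gas phase.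

B: And how does the count read when the standard state is changed?

A: Harmonic free energy then stands at a 43.3 kcal/mol barrier above the reactant at its lowest located minimum, in free energy (harmonic, 1 M) at ωB97M-V/def2-TZVP//B3LYP-D3(BJ)/def2-SVP in the gas phase. With low modes after Grimme, the step shows a 43.6 kcal/mol barrier above the reactant at its lowest located minimum, in free energy (low modes after Grimme, 1 M) at ωB97M-V/def2-TZVP//B3LYP-D3(BJ)/def2-SVP in the gas phase.

B: These barriers count from the reactant at its lowest located minimum. Does the path offer another starting point?

A: The minimum at the reactant end of the path is a starting point of its own. Counted from there, the step has a 47.2 kcal/mol barrier above the minimum at the reactant end of the path, in electronic energy at ωB97M-V/def2-TZVP//B3LYP-D3(BJ)/def2-SVP in the gas phase.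

B: Where does the step lead?

A: The step has a reaction energy of 17.0 kcal/mol between the minima at the two ends of the path, in electronic energy at ωB97M-V/def2-TZVP//B3LYP-D3(BJ)/def2-SVP in the gas phase. The path shows a reaction energy of 20.4 kcal/mol between the minima at the two ends of the path, in electronic energy at B3LYP-D3(BJ)/def2-SVP in the gas phase.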